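Question: for the addition of `C=CC=C` to `CO/C=C/C#N`, how high is the barrier, and which different numbers can carry that name?

Start from the drawn structures. The reacting alkene of `CO/[CH:1]=[CH:8]/C#N` carries a methoxy group on C1 and a cyano group on C8, on opposite sides of the double bond. The diene `[CH2:5]=[CH:2][CH:3]=[CH2:7]` has bare methylene ends, C5 and C7, with C2 and C3 between them. In the product `CO[C@@H:1]1[CH2:5][CH:2]=[CH:3][CH2:7][C@H:8]1C#N`, C5-C1 forms and C7-C8 forms. C5-C2 drops to a single bond, C3-C7 drops to a single bond and C1-C8 drops to a single bond, while C2-C3 rises to a double bond. The reacting atoms form a ring of six at the transition state, which is endo, and the product is a cyclohexene with the methoxy and cyano groups on neighbouring ring carbons.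

The forecaster reasoned that the cyano group would make the alkene more reactive toward the diene, and it reasoned that the methoxy group on the same double bond would push density back and cancel much of that help. The forecaster concluded that the alkene should react only a little more readily than a plain one, so the climb was expected to lie somewhat above that of the most reactive partners. For the reaction energy, the forecaster argued that trading two pi bonds for two sigma bonds should release much energy. It thought that the cyano group would give up its conjugation with the alkene.

Now an energy is needed, and with it a convention: barriers are counted from the separated molecules; unless something else is named they are given in electronic energy, in the gas phase, at ωB97M-V/def2-TZVP//B3LYP-D3(BJ)/def2-SVP. The saddle point comes out with a 27.3 kcal/mol barrier in electronic energy above the separated molecules at ωB97M-V/def2-TZVP//B3LYP-D3(BJ)/def2-SVP in the gas phase. The blind forecast of 19.0 kcal/mol for the barrier in electronic energy above the separated molecules at ωB97M-V/def2-TZVP//B3LYP-D3(BJ)/def2-SVP in the gas phase was 8.3 kcal/mol too low. On the other side of the step, the blind forecast of -38.0 kcal/mol for the reaction energy in electronic energy between the separate, relaxed molecules of the two sides at ωB97M-V/def2-TZVP//B3LYP-D3(BJ)/def2-SVP in the gas phase was 2.9 kcal/mol too high.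

The same saddle point is then requoted kind by kind. With vibrations included, going from electronic energy to electronic energy with zero-point energy at B3LYP-D3(BJ)/def2-SVP in the gas phase raises the barrier, counted from the separated molecules, by 1.6 kcal/mol. Next, going from electronic energy to enthalpy at B3LYP-D3(BJ)/def2-SVP in the gas phase moves the barrier, counted from the separated molecules, by 0.7 kcal/mol, which counts as about the same. The free energy follows, where the calculation yields a 41.4 kcal/mol barrier in free energy (harmonic, 1 atm) above the separated molecules at ωB97M-V/def2-TZVP//B3LYP-D3(BJ)/def2-SVP in the gas phase. Treating the low modes differently leads to a 41.8 kcal/mol barrier in free energy (low modes after Grimme, 1 atm) above the separated molecules at ωB97M-V/def2-TZVP//B3LYP-D3(BJ)/def2-SVP in the gas phase. The standard state of a free energy for dissolved species is a fixed reference concentration of each species, in place of the fixed reference pressure used for a gas. Quoted at that concentration, the harmonic value is a 39.5 kcal/mol barrier in free energy (harmonic, 1 M) above the separated molecules at ωB97M-V/def2-TZVP//B3LYP-D3(BJ)/def2-SVP in the gas phase.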